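`CCO[C:5](/[CH:3]=[N:7]/C)=[C:9](C)[CH3:4]`

An ethoxy group on C5, a methyl group on N7 and two methyl groups on C9 sit at or next to the reacting atoms of `CCO[C:5](/[CH:3]=[N:7]/C)=[C:9](C)[CH3:4]>>CCO/[C:5](=[CH:3]/[NH:7]C)[C:9](C)=[CH2:4]`. The step drawn here, read from left to right, is a [1,5] sigmatropic shift of hydrogen from a methyl group, cis to the imine carbon and facing the lone pair of nitrogen, to the nitrogen of a 1-azadiene, giving a dienamine. C5 stands between C3 and C9, and C3 bears one hydrogen. The drawn chain runs N7, C3, C5, C9, C4, with C4 one of the two methyl carbons on C9. The reactant has double bonds between C3 and N7 and between C9 and C5, and the single bond C5-C3 joins them. H4 sits on C4 in the reactant. In the step, the H4-C4 bond breaks and the H4-N7 bond forms. C4-C9 rises to a double bond and C5-C3 rises to a double bond, while C9-C5 drops to a single bond and C3-N7 drops to a single bond. New in the product are the N-H bond, which leaves N7 bearing the former H4, its methyl group and C3, and the methylene end at C4. Gas phase, electronic energies, barriers from the reactant at its lowest located minimum; the geometries come from B3LYP-D3(BJ)/def2-SVP. This step's barrier reads 28.0 kcal/mol at B3LYP-D3(BJ)/def2-SVP and 32.0 kcal/mol at ωB97M-V/def2-TZVP, a move by +4.0 kcal/mol. Over 193 steps of the class, computed alike, that change has a median of +4.1 kcal/mol; its middle eight tenths run from +3.4 kcal/mol to +4.7 kcal/mol: this step lies inside that span. Take what B3LYP-D3(BJ)/def2-SVP gives for the barrier of a next step computed alike, add the class's median, and the result estimates the ωB97M-V/def2-TZVP barrier within an allowance of 0.7 kcal/mol: eight of ten or more of the counted steps lay inside. Left as they are, this step's two barriers are 4.0 kcal/mol apart; the sum with the median, 32.1 kcal/mol, is 0.1 kcal/mol off, within the allowance. The 193 steps counted include this step.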